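What do the bonds and the molecules do in the step `C[c:3]1nc[cH:1][n:8][n:6]1.CC(C)(C)[C:9]#[CH:7]>>CC(C)(C)[c:9]1[cH:1]cn[c:3](C)[cH:7]1.[N:8]#[N:6]`?

C3-C7 and C1-C9 have to be made, and C3-N6 and N8-C1 have to be broken. As drawn, from left to right, this step is a Diels-Alder reaction of a triazine or pyridazine with an alkyne in which dinitrogen leaves in the same kinetic step. From the saddle point the path followed at this level leads down to the aromatic ring and dinitrogen and passes the bicyclic adduct's geometry without stopping at a minimum.

One reactant is a triazine, a six-membered ring of three nitrogen atoms and three carbon atoms, in which N6 and N8 are neighbours. N6 is bonded to C3, and N8 to C1. C3 carries a methyl group and is also bonded to the third ring nitrogen, which has no label. C1 carries a hydrogen atom and is also bonded to the one unlabelled ring carbon. The other reactant is a terminal alkyne in which a triple bond joins C7 and C9; C7 carries a hydrogen atom and C9 a tert-butyl group. The products are a pyridine and dinitrogen. The pyridine ring has six members, and its one nitrogen atom is the unlabelled nitrogen of the triazine. The ring holds the chain C3, C7, C9, C1 between that nitrogen, bonded to C3, and the unlabelled carbon, bonded to C1. In the dinitrogen molecule a triple bond joins N6 and N8.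

Reaction energies are differences between the separate, relaxed molecules of the two sides; the energies are electronic, in the gas phase; one set of geometries, optimised at B3LYP-D3(BJ)/def2-SVP, serves both levels. For this step the calculation gives a reaction energy of -95.7 kcal/mol at B3LYP-D3(BJ)/def2-SVP and of -97.9 kcal/mol at ωB97M-V/def2-TZVP; the shift is -2.2 kcal/mol. In this class, with 156 steps counted, the same change of level shifts the reaction energy by -2.1 kcal/mol in the median, by -3.2 kcal/mol to -1.1 kcal/mol in eight of ten; this step is among those counted and lies inside that span. As to a further step of the class, take 2.1 kcal/mol off its reaction energy at B3LYP-D3(BJ)/def2-SVP to estimate the one at ωB97M-V/def2-TZVP, usually to within 1.1 kcal/mol (how far the span above reaches from its median); the margin is on the shift between the two levels alone, not on how accurate either level is. On this step: -95.7 kcal/mol less 2.1 kcal/mol gives -97.8 kcal/mol, against -97.9 kcal/mol at ωB97M-V/def2-TZVP, 0.1 kcal/mol away, inside the margin.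

How often such an estimate holds was counted on some computed cases of the class; for further cases it may hold less often.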